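The bonds to make and break in `C[C:9]([CH3:1])=[C:2](c1ccc(F)cc1)[CH:3]=[O:4]>>C[C:9](=[CH2:1])/[C:2](c1ccc(F)cc1)=[CH:3]\[OH:4]` are H1-O4, which forms, and H1-C1, which breaks. The step drawn here, read from left to right, is a [1,5] sigmatropic shift of hydrogen from a methyl group, cis to the carbonyl group, to the oxygen of an enone or enal, giving a dienol. Start with the reactant, `C[C:9]([CH3:1])=[C:2]([CH:3]=[O:4])c1ccc(F)cc1`, an enal. C3 carries the aldehyde hydrogen and its double bond to O4, and it hangs on C2. C2 also bears a para-fluorophenyl ring, and its own double bond runs to C9. C9 carries two methyl groups, and C1 is the carbon of the one that hands over H1. So H1 has to get from a methyl carbon to a carbonyl oxygen, and those two ends are joined through C9, C2 and C3. Walking that chain once: C1-C9 rises to a double bond, C9-C2 drops to a single bond, C2-C3 rises to a double bond, and C3-O4 drops to a single bond. What's new in the dienol `[CH2:1]=[C:9](C)/[C:2](=[CH:3]\[OH:4])c1ccc(F)cc1`: C1 is a methylene end on C9, O4 bears the former H1 as a hydroxyl group on C3, and the C2-C3 double bond is drawn with O4 and C9 cis. The geometries come from B3LYP-D3(BJ)/def2-SVP; the barriers, electronic energies in the gas phase, count from the reactant at its lowest located minimum. +0.5 kcal/mol: by so much this step's barrier moves from M06-2X/def2-TZVP, 28.3 kcal/mol, to ωB97M-V/def2-TZVP, 28.8 kcal/mol. In its class 225 steps are computed alike, median move +0.5 kcal/mol; eight of ten moves range from +0.2 kcal/mol to +0.8 kcal/mol: this step lies inside that span. What carries over to a next step computed alike is the barrier at M06-2X/def2-TZVP plus the class's median, with an allowance of 0.3 kcal/mol, as an estimate of the barrier at ωB97M-V/def2-TZVP: for eight of ten or more of the counted steps the allowance was enough. Left as it stands, this step's 28.3 kcal/mol at M06-2X/def2-TZVP lies 0.5 kcal/mol from its barrier at ωB97M-V/def2-TZVP; adding the median gives 28.8 kcal/mol and leaves 0.0 kcal/mol: within the allowance. The 225 steps counted include this step.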